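The forecaster's first thought on seeing the structures was that the reacting atoms should be read as one cyclic array. The step as drawn is `C[C:8](C)(/[CH:3]=[CH:9]/C1CC1)[O:5][C:1]#[N:2]>>C[C:8](C)=[CH:3][C@@H:9](C1CC1)[N:2]=[C:1]=[O:5]`. As drawn, from left to right, this step is a [3,3]-sigmatropic rearrangement of an allylic cyanate or thiocyanate to an isocyanate or isothiocyanate.

The drawing can be read atom by atom. C8 carries two methyl groups and O5. O5 is joined to C1 of the cyano group, whose other end is N2. C8 is bonded to C3, C3 is double-bonded to C9, and C9 carries a cyclopropyl group. In the product, C8 keeps its two methyl groups and is double-bonded to C3, while C9 holds the cyclopropyl group and N2. N2-C9 forms and O5-C8 breaks. C8-C3 rises to a double bond, C3-C9 drops to a single bond and C1-O5 rises to a double bond. N2-C1 is drawn triple on the left and double on the right.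

The forecaster reasoned from the groups on the reacting atoms. It expected the oxygen to leave from a tertiary carbon, since C8 carries two methyl groups. The forecaster argued that the breaking bond should be weaker and that partial positive charge at C8 should be well stabilized. It judged that the cyclopropyl group on C9 should also stabilize partial positive charge. The forecaster thought the transition state should be loose and the barrier lowered. It reasoned that a cyanate terminus of weak basicity should help to keep the barrier down as well. From these arguments the forecaster guessed a figure for the barrier. It also guessed a length for each of the two bonds, with the forming bond expected to be quite long and the breaking bond expected to be clearly stretched. The forecaster reasoned that both partial bonds would stand roughly midway between bonding and nonbonding distances, and it concluded that the transition state would be central.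

The discussion now passes from the drawn structures to the calculation. The setting, unless another is named: electronic energy, ωB97X-D/def2-TZVP//B3LYP-D3(BJ)/def2-SVP, the gas phase, with a barrier measured from the minimum at the reactant end of the path.

How high is the climb to the transition state? The calculation gives a barrier of 12.3 kcal/mol in electronic energy above the minimum at the reactant end of the path at ωB97X-D/def2-TZVP//B3LYP-D3(BJ)/def2-SVP in the gas phase. The blind forecast of 20.0 kcal/mol for the barrier in electronic energy above the minimum at the reactant end of the path at ωB97X-D/def2-TZVP//B3LYP-D3(BJ)/def2-SVP in the gas phase came out 7.7 kcal/mol too high. The step as a whole comes to a reaction energy of -24.7 kcal/mol in electronic energy between the minima at the two ends of the path at ωB97X-D/def2-TZVP//B3LYP-D3(BJ)/def2-SVP in the gas phase.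

The geometry comes next, beginning with the bond that has to break. The path opens with O5-C8 measuring 1.53 Å at the reactant end of the path and reaches O5-C8 measuring 2.26 Å at the transition state. The forecast of 2.00 Å for O5-C8 came out 0.26 Å too short. For the bond that has to form, the optimised structure has N2-C9 measuring 2.60 Å. The forecast of 2.10 Å for N2-C9 came out 0.50 Å too short. The same bond ends up as N2-C9 measuring 1.46 Å at the product end of the path.

Lengths alone leave open how much bonding remains across the ring, and a second measure is needed. Bond orders are Wiberg bond orders in the IAO basis and charges are IAO charges, at B3LYP-D3(BJ)/def2-SVP. Within the cyanate unit the transition state has C1-O5 with a bond order of 1.54 at the transition state and N2-C1 with a bond order of 2.37. Along the carbon chain it has C8-C3 with a bond order of 1.40 and C3-C9 with a bond order of 1.49. At the oxygen the charge runs from -0.32 e on O5 at the reactant end of the path to -0.45 e on O5 at the transition state. At the nitrogen it runs from -0.34 e on N2 at the reactant end of the path to -0.48 e on N2 at the transition state.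

That leaves the two bonds named in the drawing as forming and breaking. The transition state holds O5-C8 with a bond order of 0.19 and N2-C9 with a bond order of 0.13. O5-C8 stands at 76% of its change in bond order. N2-C9 stands at 14% of its change in bond order. At the transition state, N2-C9 is less advanced than O5-C8. On average the two forming and breaking bonds stand at 45% of their change in bond order at the transition state. The blind forecast that the transition state would be central holds: this is a central transition state.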